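Let us start with what the forecaster had in front of it: the two drawn molecules, the list of bonds that change, the level and the medium. It had no energy, no length and no bond order from any calculation. We write the reaction on the board as `CC(=O)O/[CH:3]=[CH:2]/[CH:1]=[CH2:9].O=[N+]([O-])[CH:6]=[CH2:7]>>CC(=O)O[C@H:3]1[CH:2]=[CH:1][CH2:9][C@@H:6]([N+](=O)[O-])[CH2:7]1`. For the names, partner A is `[CH2:9]=[CH:1]/[CH:2]=[CH:3]/OC(C)=O`, which bears C1, C2, C3 and C9, and partner B is `[CH2:7]=[CH:6][N+](=O)[O-]`, which bears C6 and C7. Reading the drawing, C9-C6 forms and C3-C7 forms, and a six-membered carbocycle closes. C3 carries the acetoxy oxygen and C6 carries the nitro group, while C9 and C7 are plain methylene ends. Inside the four-carbon chain C1-C2 rises to a double bond. C9-C1 drops to a single bond, C2-C3 drops to a single bond, and C6-C7 drops to a single bond.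

Now the forecast itself. The forecaster reasoned that the oxygen-bearing chain would act as the donor and the nitroalkene as the acceptor. It reasoned that the largest orbital weights should lie on C3 and on C7, so that C3-C7 should be the tighter contact at the saddle point, but its premise about C3 was mistaken: the acetoxy donor puts the chain's largest HOMO weight on the far end, C9. The forecaster expected C9-C6 to stay clearly longer than its companion. For the barrier, the forecaster argued that a strongly matched donor and acceptor pair should react easily, and that the ester oxygen and the nitro group would push the barrier down further. It inferred that a low barrier and long forming distances should place the saddle point early on the path.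

We turn to the optimised saddle point, and we take geometry before energy. Its six reacting atoms form a ring, in the endo arrangement, and the vibrational analysis shows a single imaginary frequency of 469i cm-1. For the bond at the nitro-bearing carbon, the structure has C9-C6 measuring 2.32 Å at the transition state. On that distance, the forecast of 2.62 Å for C9-C6 was 0.30 Å too long. At the acetoxy-bearing carbon we find C3-C7 measuring 2.17 Å. The forecast of 2.10 Å for C3-C7 was 0.07 Å too short, which counts as a hit. For scale, the finished ring shows C9-C6 measuring 1.52 Å at the product end of the path and C3-C7 measuring 1.53 Å.

What do the frontier orbitals of the two molecules look like? In the calculation, the gap from the HOMO of partner A to the LUMO of partner B at B3LYP-D3(BJ)/def2-SVP, 3.5 eV, is smaller than the gap from the HOMO of partner B to the LUMO of partner A at B3LYP-D3(BJ)/def2-SVP, 7.1 eV. A word on definitions before we speak of electrons and bonds: the bond orders are of Wiberg's kind, in the IAO basis and the charges are IAO charges, at B3LYP-D3(BJ)/def2-SVP. As to charge flow, partner A has given up 0.14 e of charge at the transition state.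

Next we ask how high the saddle point lies. Our convention for the energies: barriers are counted from the separated molecules; unless something else is named they are given in electronic energy, in the gas phase, at PBE0-D3(BJ)/def2-TZVP//B3LYP-D3(BJ)/def2-SVP. We can split the climb into what it costs to bend each molecule into its saddle-point shape and what the two bent molecules get back from each other: the 18.5 kcal/mol of electronic energy to distort partner A, the 8.7 kcal/mol of electronic energy to distort partner B and the electronic interaction energy of -20.1 kcal/mol between them add up to the barrier of 7.1 kcal/mol in electronic energy above the separated molecules at B3LYP-D3(BJ)/def2-SVP in the gas phase. The choice of functional and basis set moves the number, and one end of the range is a barrier of 15.5 kcal/mol in electronic energy above the separated molecules at ωB97X-D/def2-TZVP//B3LYP-D3(BJ)/def2-SVP in the gas phase. The value we keep on the board is a barrier of 8.9 kcal/mol in electronic energy above the separated molecules at PBE0-D3(BJ)/def2-TZVP//B3LYP-D3(BJ)/def2-SVP in the gas phase. Against this figure, the blind forecast of 15.0 kcal/mol for the barrier in electronic energy above the separated molecules at PBE0-D3(BJ)/def2-TZVP//B3LYP-D3(BJ)/def2-SVP in the gas phase was 6.1 kcal/mol too high. On the far side of the saddle point the ring closure comes with a -52.1 kcal/mol reaction energy in electronic energy between the separate, relaxed molecules of the two sides at PBE0-D3(BJ)/def2-TZVP//B3LYP-D3(BJ)/def2-SVP in the gas phase.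

The remaining question is where along the path the saddle point stands. Here C9-C6 has covered 29% of the way to its product bond order at the transition state, and C3-C7 has covered 37% of the way to its product bond order. Over both contacts, on average the two forming bonds stand at 33% of their change in bond order. Regarding the position, the blind forecast that the transition state would be early holds: this is an early transition state.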